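`FC(F)(F)[S@:3]([CH2:7][CH:1]=[CH2:6])=[O:8]`

Start with the ring in which the bonds change: at the saddle point of this step it holds five atoms, S3, C7, C1, C6 and O8, and the reaction as drawn is `FC(F)(F)[S@:3]([CH2:7][CH:1]=[CH2:6])=[O:8]>>FC(F)(F)[S:3][O:8][CH2:6][CH:1]=[CH2:7]`.

What do you see on the left? S3 carries the trifluoromethyl group, a double bond to O8 and a single bond to C7. C7 is a methylene carbon joined to C1, and C1 is joined by a double bond to the terminal methylene carbon C6. So you have a chain of three carbons hanging from sulfur by one end, with an oxygen on that same sulfur.

What do you see on the right? S3 still holds the trifluoromethyl group, and its one other neighbour is now O8. O8 is bonded to C6, C6 is bonded to C1, and C1 carries a double bond to C7. The chain is still there, and it now hangs from oxygen by its other end. The two sides are isomers: nothing enters and nothing leaves, and neither side is drawn with a formal charge. The left side is drawn with a defined configuration at S3, and the right side has none at that atom.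

Which bonds must change? Count them off the drawings. C7-S3 breaks, and C6-O8 forms, so one bond is lost and one is made. C1-C7 rises to a double bond, and C6-C1 drops to a single bond. S3-O8 drops to a single bond as well. The trifluoromethyl group stays on S3 throughout, and C1 stays in the middle of the chain.

How high is the pass between these two structures?

No structure was relaxed in a solvent: each number there rests on single points at the gas-phase geometries and is set against the gas phase; energies are electronic, at B3LYP-D3(BJ)/def2-SVP, the barrier counted from the minimum at the reactant end of the path; 0.5 kcal/mol or less counts as about the same.

The calculation gives a barrier of 10.4 kcal/mol in the gas phase.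

The conductor-like model raises the barrier by 2.3 kcal/mol in acetonitrile and raises it by 1.3 kcal/mol in toluene.

SMD raises the barrier by 1.6 kcal/mol in acetonitrile and raises it by 0.7 kcal/mol in toluene.

The two continuum models part most for acetonitrile: SMD gives a barrier 0.7 kcal/mol lower than the conductor-like model.

By charge is meant the IAO charge.

The labelled atoms as drawn are S3, O8, C6, C1 and C7, and at them C6-O8 forms, C7-S3 breaks, C1-C7 rises to a double bond, and C6-C1 and S3-O8 each drop to a single bond.

The labelled atoms bear 0.68 e less charge, whatever its sign, at the transition state than at the reactant end of the path.

Of every 100 steps computed alike whose labelled atoms bear over 0.10 e less charge, signs aside, at the transition state, acetonitrile in the conductor-like model lowers the barrier in 31, leaves it about the same in 35 and raises it in 34: this step is one of the 34 with the higher barrier; in SMD acetonitrile raises this step's barrier. This step's gas-phase barrier is better taken from ωB97M-V/def2-TZVP, which on the same geometries gives 23.2 kcal/mol.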